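Start with two molecules on the bench drawing: methyl azide, `C[N:8]=[N+:3]=[N-:1]`, and the six-membered ring alkene `COC(=O)O[C:4]1=[CH:5]CCCC1`. In the azide, N8 carries the methyl group, N3 is the central nitrogen and N1 is the bare end. In the alkene, C4 carries the methoxycarbonyloxy group, C5 carries a hydrogen, and the ring's double bond joins the two. Each end of the azide has to bond to one end of that double bond, and there are two ways to pair them.

One pairing is drawn as `C[N:8]=[N+:3]=[N-:1].COC(=O)O[C:4]1=[CH:5]CCCC1>>COC(=O)O[C@:4]12CCCC[C@H:5]1[N:1]=[N:3][N:8]2C`. Here N8-C4 forms and N1-C5 forms, and the product is `COC(=O)O[C@:4]12CCCC[C@H:5]1[N:1]=[N:3][N:8]2C`. C4 ends up bonded to the nitrogen that holds the methyl group, so call this the substituted-nitrogen path. The other pairing swaps the partners, as in `C[N:8]=[N+:3]=[N-:1].COC(=O)O[C:4]1=[CH:5]CCCC1>>COC(=O)O[C@@:4]12CCCC[C@@H:5]1[N:8](C)[N:3]=[N:1]2`. Here N8-C5 forms and N1-C4 forms, and the product is `COC(=O)O[C@@:4]12CCCC[C@@H:5]1[N:8](C)[N:3]=[N:1]2`. C4 ends up bonded to the bare end of the azide, so call this the terminal-nitrogen path.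

Walk round the new ring in each product and the difference is plain. The substituted-nitrogen product runs C4, C5, N1, N3, N8 and back to C4. The terminal-nitrogen product runs C5, C4, N1, N3, N8 and back to C5. Both products keep the six-membered ring, with a new five-membered ring fused onto it at C4 and C5. On both paths C4-C5 drops to a single bond, and N8-N3 drops to a single bond. Each path runs through one transition state, where the reacting atoms form a ring of five atoms.

For everything said below about bonds and atoms, by bond order is meant the Wiberg bond order in the IAO basis, by charge the IAO charge, at B3LYP-D3(BJ)/def2-SVP. A chemist choosing between these two products wants some plain answers. How high is the barrier on each path? Can the two be told apart? How evenly do the two new bonds grow on each path, and where does charge collect on the way?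

Begin with what the two transition states share: the two paths are about the same in the mean share of their change in bond order that the two forming bonds have made and the charge on N1, all at the transition state. As for the position along the path, the transition state is early in both paths.

Now the barriers. Unless something else is named, barriers are counted from the separated molecules and given in electronic energy, in the gas phase, at ωB97M-V/def2-TZVP//B3LYP-D3(BJ)/def2-SVP. Setting the two paths next to each other, the barrier in electronic energy above the separated molecules at ωB97M-V/def2-TZVP//B3LYP-D3(BJ)/def2-SVP in the gas phase on the methoxycarbonyloxy-bearing carbon at substituted nitrogen path, 21.0 kcal/mol, and that on the methoxycarbonyloxy-bearing carbon at terminal nitrogen path, 21.6 kcal/mol, are about the same. Put as a single gap, the barrier in electronic energy above the separated molecules at ωB97M-V/def2-TZVP//B3LYP-D3(BJ)/def2-SVP in the gas phase of the methoxycarbonyloxy-bearing carbon at terminal nitrogen path and that of the methoxycarbonyloxy-bearing carbon at substituted nitrogen path lie 0.6 kcal/mol apart, which counts as about the same. As a verdict on the two pairings, the methoxycarbonyloxy-bearing carbon at substituted nitrogen path and the methoxycarbonyloxy-bearing carbon at terminal nitrogen path lie too close to name a winner.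

That leaves the differences in the transition states themselves. How evenly are the two new bonds being made? The synchronicity at the transition state of the methoxycarbonyloxy-bearing carbon at terminal nitrogen path, 0.99, is larger than that at the transition state of the methoxycarbonyloxy-bearing carbon at substituted nitrogen path, 0.86. Looking at the two bonds of the terminal-nitrogen path one by one, at the transition state of the methoxycarbonyloxy-bearing carbon at terminal nitrogen path, N8-C5 and N1-C4 are about equally far along.

Where does the charge sit on the old double bond? The substituted-nitrogen path shows C4 with a charge of 0.22 e at the transition state of the methoxycarbonyloxy-bearing carbon at substituted nitrogen path and C5 with a charge of -0.16 e. The terminal-nitrogen path shows C4 with a charge of 0.17 e at the transition state of the methoxycarbonyloxy-bearing carbon at terminal nitrogen path and C5 with a charge of -0.13 e. And on the nitrogen that holds the methyl group, the charge on N8 at the transition state of the methoxycarbonyloxy-bearing carbon at terminal nitrogen path, -0.19 e, is more positive than that at the transition state of the methoxycarbonyloxy-bearing carbon at substituted nitrogen path, -0.22 e.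

What about the products, once the new ring is closed? The reaction energy in electronic energy between the separate, relaxed molecules of the two sides at ωB97M-V/def2-TZVP//B3LYP-D3(BJ)/def2-SVP in the gas phase on the methoxycarbonyloxy-bearing carbon at terminal nitrogen path, -33.7 kcal/mol, is higher than that on the methoxycarbonyloxy-bearing carbon at substituted nitrogen path, -35.1 kcal/mol.

The method that built the geometries gives barriers of its own, and they are worth reading beside the gap above. The substituted-nitrogen path has a barrier on the methoxycarbonyloxy-bearing carbon at substituted nitrogen path of 13.9 kcal/mol in electronic energy above the separated molecules at B3LYP-D3(BJ)/def2-SVP in the gas phase. The terminal-nitrogen path comes to a barrier on the methoxycarbonyloxy-bearing carbon at terminal nitrogen path of 14.9 kcal/mol in electronic energy above the separated molecules at B3LYP-D3(BJ)/def2-SVP in the gas phase.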